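`CO[C:5]1=[C:3](OC(C)=O)[CH2:7][O:2][C:1](=O)[CH2:4]1`

A methoxy group sits on C5 and an acetoxy group on C3, and these two carbons are the ends of the ring double bond in `CO[C:5]1=[C:3](OC(C)=O)[CH2:7][O:2][C:1](=O)[CH2:4]1`. Next to them stand two methylene carbons. C4 links C5 to C1, the carbonyl carbon of the ring ester, and C7 links C3 to O2, the ring oxygen of that ester. The ring has six atoms, in the sequence C5, C3, C7, O2, C1, C4.

What does the reaction make of this ring? It is drawn as `CO[C:5]1=[C:3](OC(C)=O)[CH2:7][O:2][C:1](=O)[CH2:4]1>>CO[C:5]([C:3](OC(C)=O)=[CH2:7])=[CH2:4].O=[C:1]=[O:2]`. Two ring bonds are absent on the right-hand side: C4-C1 breaks and C7-O2 breaks. C1 keeps its carbonyl oxygen and leaves with O2 as carbon dioxide, `O=[C:1]=[O:2]`. O2-C1 rises to a double bond.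

What becomes of the four carbons left behind? C4, C5, C3 and C7 stay joined in that sequence, as an open chain. C4-C5 rises to a double bond, C3-C7 rises to a double bond, and C5-C3 drops to a single bond. The result is the diene `[CH2:4]=[C:5](OC)[C:3](=[CH2:7])OC(C)=O`, with the methoxy group still on C5 and the acetoxy group still on C3, now the two inner carbons of the diene. No bond of the methoxy group or the acetoxy group is among those that change.

All of these bond changes belong to one step, and one saddle point stands between the ring and the two products. How high is that saddle point?

Energies are electronic, at B3LYP-D3(BJ)/def2-SVP; the barrier is counted from the minimum at the reactant end of the path; each number in a solvent rests on single points at the gas-phase geometries and is set against the gas phase; 0.5 kcal/mol or less counts as about the same. For the loss of carbon dioxide from this ring, the calculation finds a barrier of 31.2 kcal/mol in the gas phase.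

In the conductor-like model acetonitrile lowers the barrier by 5.8 kcal/mol and toluene lowers it by 3.0 kcal/mol. In SMD acetonitrile lowers the barrier by 4.9 kcal/mol and toluene lowers it by 2.0 kcal/mol. For toluene SMD leaves the barrier 1.0 kcal/mol above the conductor-like model's, the larger of the two gaps between the models.

Which atoms of the ring carry the bond changes? The charges are IAO charges. The labelled atoms are C1, the carbonyl carbon; O2, the ring oxygen; C3 and C5, the ends of the ring double bond; and C4 and C7, the two methylene carbons: at them C4-C1 and C7-O2 break, C4-C5, C3-C7 and O2-C1 each rise to a double bond, and C5-C3 drops to a single bond. Signs aside, the labelled atoms bear 0.36 e more charge at the transition state than at the reactant end of the path. In every 100 steps computed alike whose labelled atoms bear over 0.10 e more charge, signs aside, at the transition state, acetonitrile in the conductor-like model lowers the barrier in 64, raises it in 16 and leaves it about the same in 20: this step belongs to the 64 with the lower barrier; in SMD acetonitrile lowers this step's barrier.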